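Study notes on a boron shift, two ketones. Start from the drawing: `C[B:4](C)[C:1](C)(C)[C:5](c1ccncc1)=[O:3]>>C[B:4](C)[O:3][C:5](c1ccncc1)=[C:1](C)C`. B4 carries two methyl groups and is bonded to C1, which also bears two methyl groups. C1 is bonded to C5, the carbonyl carbon, which is double-bonded to O3 and has a 4-pyridyl ring as its third substituent. In the product B4 is bonded to O3 and C1 is doubly bonded to C5. So B4-O3 forms and B4-C1 breaks, while C5-O3 drops to a single bond and C1-C5 rises to a double bond.

The second ketone is `C[B:4](C)[C:1](C)(C)[C:5](=[O:3])C1CC1`: same boron, same C1, and a cyclopropyl group on C5 in place of the 4-pyridyl ring. That one change stands on C5, which is bonded to both C1 and O3, the two atoms between which B4 moves.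

The forecaster reasoned that C1 would acquire carbanion-like character on lengthening of B4-C1. The forecaster argued that anything stabilizing this enolate-like fragment would lower the barrier. It expected the 4-pyridyl ring to draw density out of the fragment and, mistakenly, to spread the negative charge over the ring and its nitrogen (an enolate's charge lies on its ends, here C1 and O3, and cannot delocalize into a ring on the middle carbon, C5). It expected the cyclopropyl group to push against that charge as a donor and to stabilize the reactant ketone in its own right. The forecaster concluded that the 4-pyridyl member would have the lower barrier, and it guessed a size for the gap.

Unless something else is named, an energy here is an electronic energy at ωB97M-V/def2-TZVP on geometries from B3LYP-D3(BJ)/def2-SVP in the gas phase and a barrier is counted from the reactant at its lowest located minimum. The blind forecast that the 4-pyridyl member would have the lower barrier does not hold: the barrier in electronic energy above the reactant at its lowest located minimum at ωB97M-V/def2-TZVP//B3LYP-D3(BJ)/def2-SVP in the gas phase for the cyclopropyl member, 8.6 kcal/mol, is lower than that for the 4-pyridyl member, 9.9 kcal/mol. On the size, the blind forecast of 2.0 kcal/mol for the gap by which the 4-pyridyl member would lie below the other, both barriers taken in electronic energy above the reactant at its lowest located minimum at ωB97M-V/def2-TZVP//B3LYP-D3(BJ)/def2-SVP in the gas phase, came out 3.3 kcal/mol too large. With the 4-pyridyl ring swapped for cyclopropyl on C5, the barrier in electronic energy above the reactant at its lowest located minimum at ωB97M-V/def2-TZVP//B3LYP-D3(BJ)/def2-SVP in the gas phase of the cyclopropyl member lies 1.3 kcal/mol below that of the 4-pyridyl member.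

Now the two transition states, bond by bond. By bond order is meant the Wiberg bond order in the IAO basis, by charge the IAO charge, at B3LYP-D3(BJ)/def2-SVP. C5 is bonded directly to C1. The breaking bond B4-C1 is the one to ask about now. B4-C1 at the transition state of the 4-pyridyl member, 1.90 Å, is shorter than that bond at the transition state of the cyclopropyl member, 1.95 Å. Then the forming bond B4-O3 and the charges on B4 and C1. The two members are about the same in the B4-O3 distance, the charge on B4 and the charge on C1, all at the transition state. Then the charge on O3, the other atom bonded to C5. The charge on O3 at the transition state of the cyclopropyl member, -0.40 e, is more negative than that at the transition state of the 4-pyridyl member, -0.37 e. On the place along the path, the transition state is central in both members.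

Where the step ends is the remaining question. On the product side, the reaction energy in electronic energy between the reactant and the product, each at its lowest located minimum at ωB97M-V/def2-TZVP//B3LYP-D3(BJ)/def2-SVP in the gas phase for the cyclopropyl member, -18.6 kcal/mol, is higher than that for the 4-pyridyl member, -21.8 kcal/mol. For a second look at the barriers, the barrier in electronic energy above the reactant at its lowest located minimum at B3LYP-D3(BJ)/def2-SVP in the gas phase for the 4-pyridyl member, 10.2 kcal/mol, and that for the cyclopropyl member, 9.2 kcal/mol, are about the same.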